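Bonds that change in `Clc1cccc([C@@H:8]2[CH:7]=[CH:6][CH2:3]2)c1>>Clc1cccc(/[CH:8]=[CH:7]\[CH:6]=[CH2:3])c1`: C8-C3 breaks, C8-C7 rises to a double bond, C6-C3 rises to a double bond, and C7-C6 drops to a single bond. That is the whole list. Every bond on it joins atoms that are already bonded in the reactant, and no new connection appears between atoms that start out apart.

Walk round the reactant. C8 carries the aryl group and one hydrogen, and it is the stereocentre as drawn. C7 and C6 are the alkene carbons, each with one hydrogen, joined by the double bond of the ring. C3 is the methylene, and it closes the ring back to C8. That makes a ring of four carbons, a cyclobutene, with a meta-chlorophenyl group on its saturated carbon C8.

Now the product. The ring is gone and the same carbons form an open chain, C8, C7, C6, C3, with double bonds at both ends and C7-C6 between them. C3 ends up as a terminal methylene, and C8 still carries the aryl group. The hydrogen count on each carbon stays as it was, one each on C8, C7 and C6 and two on C3, so no hydrogen moves. The stereocentre at C8 is replaced by a defined double bond: as drawn, the aryl group and C6 stand cis across C8-C7. The chlorine and the aryl ring appear on both sides unchanged.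

No second molecule takes part, and reactant and product are isomers. This is the electrocyclic ring opening of a cyclobutene to a diene. How high is the saddle point between the two?

No structure was relaxed in a solvent: each number there rests on single points at the gas-phase geometries and is set against the gas phase; energies are electronic, at B3LYP-D3(BJ)/def2-SVP, the barrier counted from the minimum at the reactant end of the path; 0.5 kcal/mol or less counts as about the same. For this ring opening the calculation finds a barrier of 35.4 kcal/mol in the gas phase. Acetonitrile lowers the barrier by 0.3 kcal/mol in the conductor-like model and raises it by 0.3 kcal/mol in SMD: both count as about the same as in the gas phase. Toluene lowers the barrier by 0.1 kcal/mol in the conductor-like model and raises it by 0.5 kcal/mol in SMD: both count as about the same as in the gas phase. Acetonitrile and toluene leave the barrier about where the other does, 0.2 kcal/mol apart, both in the conductor-like model. Charges are IAO charges. The labelled atoms are the ring carbons of the cyclobutene as drawn, C8, C7, C6 and C3: C8-C3 breaks, C8-C7 and C6-C3 rise to double bonds, and C7-C6 drops to a single bond. Signs aside, the labelled atoms bear about as much charge at the transition state as at the reactant end of the path. Take 100 steps computed alike whose labelled atoms bear about as much charge, signs aside, at the transition state: acetonitrile in the conductor-like model lowers the barrier in 48 of them, leaves it about the same in 35 and raises it in 17; this step is among the 35 with about the same barrier; in SMD acetonitrile leaves this step's barrier about the same.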